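The question is which bonds change in the reaction `C/[C:3]([N:8]=[N+:2]=[N-:1])=[N:5]\c1ccco1>>C[c:3]1[n:8][n:2][n:1][n:5]1-c1ccco1`, and how high the barrier of this step is.

N5-N1 is the one bond that has to be made, and no bond has to be broken outright: reactant and product are isomers, with the same atoms on both sides. Every other change is a change of bond order among the same atoms.

Start with the reactant `C/[C:3]([N:8]=[N+:2]=[N-:1])=[N:5]\c1ccco1`. C3 carries the methyl group and two nitrogens, N5 by a double bond and N8 by a single bond. N5 also carries the furan ring, at the ring carbon next to the ring oxygen. N8 starts the azide group, whose three nitrogens run N8, N2, N1, with a formal positive charge on N2 and a formal negative charge on the terminal N1. The molecule as a whole is neutral.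

Read along the atoms, N5, C3, N8, N2 and N1 make a chain of five, so a bond between its two ends closes a five-membered ring. That ring is the tetrazole of the product `C[c:3]1[n:8][n:2][n:1][n:5]1-c1ccco1`, with one carbon and four nitrogens, and the order round it is C3, N8, N2, N1, N5, back to C3. The product carries no formal charges. The methyl group stays on C3, and the furan ring stays on N5, which now has three neighbours: C3, N1 and the furan carbon.

Within the new ring, C3-N8 gains double-bond character, and N5-C3 drops to a single bond. The fourth bond in play is N2-N1, at the end of the azide group, right next to the new bond at N1. N8-N2, drawn double in the azide, also changes and drops to a single bond. The whole change is one reaction step, with one saddle point between the reactant and the tetrazole. What remains is the height of that saddle point.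

No structure was relaxed in a solvent: each number there rests on single points at the gas-phase geometries and is set against the gas phase; energies are electronic, at B3LYP-D3(BJ)/def2-SVP, the barrier counted from the minimum at the reactant end of the path; 0.5 kcal/mol or less counts as about the same.

For this step the calculation finds a barrier of 16.4 kcal/mol in the gas phase.

For acetonitrile, the conductor-like model lowers the barrier by 0.6 kcal/mol; SMD lowers it by 1.2 kcal/mol.

For toluene, the conductor-like model lowers the barrier by 0.3 kcal/mol; SMD lowers it by 0.9 kcal/mol: the first counts as about the same as in the gas phase.

In the conductor-like model the barrier comes out about the same in acetonitrile and in toluene: 0.3 kcal/mol apart.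

Charges are IAO charges.

The labelled atoms are, as drawn, C3 with the methyl group, N5 with the furan ring, and N8, N2 and N1 of the azide group, and the bonds that change at them are N5-N1, which forms, C3-N8, N5-C3, N8-N2 and N2-N1.

The labelled atoms bear 0.30 e less charge, whatever its sign, at the transition state than at the reactant end of the path.

Take 100 steps computed alike whose labelled atoms bear over 0.10 e less charge, signs aside, at the transition state: acetonitrile in the conductor-like model lowers the barrier in 31 of them, leaves it about the same in 36 and raises it in 33; this step is among the 31 with the lower barrier; in SMD acetonitrile lowers this step's barrier.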